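In `[H]/N=[C:7](/C)[O:3]C[C:4](C)=[CH2:5]>>[H]/N=[C:7](/C)[CH2:5][C:4]1(C)C[O:3]1` the bonds to make are C7-C5 and C4-O3, the bond to break is C7-O3, and C4-C5 drops to a single bond. The steps classed with this one are steps that start from one molecule, taken from a public data set and computed anew; they share one pattern of bonds with it: a carbon-carbon bond forms, a carbon-oxygen bond forms, a carbon-oxygen bond breaks and a carbon-carbon double bond becomes a single bond. For the class it counts which bonds change and which of them share an atom, nothing else in the molecule; no member has more than 10 non-hydrogen atoms. The reactant is an open chain. C7 carries a methyl group, a double bond to a nitrogen that bears one hydrogen, and a single bond to O3. O3 links C7 to a methylene carbon that has no label, and that carbon is bonded to C4. C4 carries a methyl group and the double bond to C5, a terminal methylene end. At the saddle point the reacting atoms form a ring of four atoms: C7, C5, C4 and O3. The product holds a new three-membered ring, an epoxide made up of O3, C4 and the unlabelled methylene carbon. In the product C4 bears O3, C5, its methyl group and the ring methylene, and it has no hydrogen. C5 is now a methylene link between C4 and C7, and C7 bears C5 where it bore O3. Barriers from the minimum at the reactant end of the path, in electronic energy, in the gas phase, on geometries optimised at B3LYP-D3(BJ)/def2-SVP. 81.3 kcal/mol at M06-2X/def2-TZVP, 77.9 kcal/mol at ωB97M-V/def2-TZVP: this step's barrier moves by -3.4 kcal/mol between the two. Its class, 125 steps computed alike, has a median of -2.7 kcal/mol for that change, with eight of ten from -3.8 kcal/mol to -1.8 kcal/mol: this step lies inside that span. Take the barrier at M06-2X/def2-TZVP of a next step computed alike and add the median of its class; the barrier at ωB97M-V/def2-TZVP should lie within 1.1 kcal/mol of that: eight of ten or more of the counted steps lay inside. For this step the sum of 81.3 kcal/mol and the median is 78.6 kcal/mol; the barrier at ωB97M-V/def2-TZVP is 77.9 kcal/mol, 0.7 kcal/mol away, within the allowance; without the median the distance is 3.4 kcal/mol. This step is itself among the 125 steps counted.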